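Student: Which bonds change between the two sides of this step, and how should I read its reaction energy?

Tutor: Here is the step as drawn: `COC(=O)[N-:9][N+:5](C)=[CH2:2].CS[C:8]#[C:6]C>>COC(=O)[N:9]1[N:5](C)[CH2:2][C:8](SC)=[C:6]1C`. The step drawn here, read from left to right, is a 1,3-dipolar cycloaddition of an azomethine imine to an alkyne. Look at the groups on the reacting atoms. In the azomethine imine `[CH2:2]=[N+:5](C)[N-:9]C(=O)OC`, N9 bears a methoxycarbonyl group and a formal negative charge. Next to it, N5 bears a methyl group and a formal positive charge, and a double bond joins N5 to C2, a methylene end. The alkyne `C[C:6]#[C:8]SC` has a triple bond between C8 and C6. A methylthio group sits on C8, and a methyl group sits on C6. The product `COC(=O)[N:9]1[C:6](C)=[C:8](SC)[CH2:2][N:5]1C` is one neutral molecule with a five-membered ring. Its ring atoms are N9, N5, C2, C8 and C6. Two bonds form: C2-C8 joins the methylene end to the alkyne carbon with the sulfur group, and N9-C6 joins the nitrogen with the methoxycarbonyl group to the alkyne carbon with the methyl group. No link between two atoms is gone: C2-N5 drops to a single bond, and C8-C6 drops to a double bond. Neither nitrogen has a formal charge on the product side.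

A single level serves throughout, B3LYP-D3(BJ)/def2-SVP in the gas phase, for geometries and harmonic frequencies too; a reaction energy here is the product side's energy less the reactant side's, taken between the separate, relaxed molecules of the two sides; in this class two molecules become one; 298.15 K, every species an ideal gas at 1 atm. In electronic energy the reaction energy is -68.4 kcal/mol, in free energy -49.3 kcal/mol: this step's correction comes to +19.1 kcal/mol. By itself the entropy term is +16.1 kcal/mol: of two molecules' translation and rotation only one molecule's is left in the product; zero-point energy and thermal enthalpy make up the other +3.0 kcal/mol of the correction. Class aside, over 22,021 computed steps in which two molecules become one, none larger than 28 non-hydrogen atoms, the corrections have their median at +18.1 kcal/mol; +16.1 kcal/mol to +19.7 kcal/mol holds four in five; where no class is known, add 18.1 kcal/mol to the electronic reaction energy and keep a margin of 2.0 kcal/mol. That count is mostly of cycloadditions, though, and a whole class of any kind can lie outside its margin, often at about 15 kcal/mol. In this one class 137 steps are counted: median correction +18.1 kcal/mol, four fifths of them between +16.6 kcal/mol and +19.4 kcal/mol; this step lies inside that range. The class's rule gives a further step's reaction energy in free energy as its electronic reaction energy plus 18.1 kcal/mol, give or take 1.5 kcal/mol, that range's farthest reach from its median; such a margin covers the correction alone and says nothing of how accurate either reaction energy is. Here the rule by the count of molecules yields -50.3 kcal/mol and the calculation -49.3 kcal/mol: a gap of 1.0 kcal/mol, inside that rule's margin of 2.0 kcal/mol. By the class's median, -68.4 kcal/mol plus 18.1 kcal/mol, the estimate for this step is -50.3 kcal/mol: a gap of 1.0 kcal/mol to the computed -49.3 kcal/mol, inside the class's margin of 1.5 kcal/mol; on this step neither rule is the closer.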